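Which bonds have to be made and broken in `C[C:3](O)([C-:4]=[NH2+:2])/[C:6](O)=C\N>>C/[C:3](O)=[C:4](\[C:6](O)=C/N)[NH2:2]`, and what barrier does the step carry? The class of this step gathers steps that start from one molecule, drawn from a public data set and recomputed at one level, in each of which, as here, a carbon-carbon bond forms, a carbon-carbon bond breaks, a carbon-carbon single bond becomes a double bond and a carbon-nitrogen double bond becomes a single bond. The class takes in which changing bonds share an atom and leaves out all else in a structure; in size the members go up to 9 non-hydrogen atoms. C6-C4 has to form and C6-C3 has to break, and both bonds are at C6. The reactant is an open chain, neutral overall, with two formal charges on the ends of C4-N2: C4 carries the negative one and N2, with its two hydrogens, the positive one. C4 is bonded to two atoms, N2 through a double bond and C3 through a single bond, and it has no hydrogen. C3 is a saturated carbon with four different substituents: a methyl group, a hydroxyl group, C4 and C6. C6 carries a hydroxyl group and stands in a carbon-carbon double bond to a carbon that bears an amino group. C4-N2 drops to a single bond and C4-C3 rises to a double bond. At the saddle point three of the four labelled atoms, C3, C4 and C6, form a ring, and N2 lies outside it. The product is an open-chain diene with no formal charges: the new double bond C4-C3 joins C3, which now bears the methyl and hydroxyl groups, to C4, which bears the amino group of N2 and, through the new bond C6-C4, C6. Measured from the minimum at the reactant end of the path, the two barriers share one level, B3LYP-D3(BJ)/def2-SVP, which also gave geometries and harmonic frequencies; the gas counts as ideal, 1 atm, 298.15 K; in this class one molecule passes through the saddle point. To reach a free energy of activation the electronic barrier is corrected for zero-point energy, for thermal enthalpy and, through minus the temperature times its change, for entropy. The electronic barrier of this step, 23.2 kcal/mol, becomes 22.3 kcal/mol in free energy: the correction amounts to -0.9 kcal/mol. Four in five of 114 counted steps of the class show a correction from -2.2 kcal/mol to -0.5 kcal/mol, median -1.3 kcal/mol; this step's correction lies inside that range. On a further step of the class take 1.3 kcal/mol off the electronic barrier and keep a margin of 0.9 kcal/mol: that held in at least four of five counted steps. On this step the rule predicts 21.9 kcal/mol, the calculation finds 22.3 kcal/mol, 0.4 kcal/mol away, inside the margin.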